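`[CH:1]#[N+:6][CH2-:4].C[C:2]#[C:9]c1ccccn1>>C[C:2]1=[C:9](c2ccccn2)[CH2:4][N:6]=[CH:1]1`

`C[C:1]#[N+:6][CH2-:4].C[C:2]#[C:9]c1ccccn1>>C[C:1]1=[N:6][CH2:4][C:9](c2ccccn2)=[C:2]1C`

Each of the two reactions drawn here, read from left to right, is a 1,3-dipolar cycloaddition of a nitrile ylide to an alkyne.

Same in both: the alkyne, with a methyl group on C2 and, on C9, a pyridine ring attached through the ring carbon next to the ring nitrogen. Same too is the core of the ylide: N6 carries the formal plus charge and a triple bond to C1, and C4 is a methylene end with the formal minus charge, singly bonded to N6. Two bonds form in each reaction, C1-C2 and C4-C9, and as drawn no bond breaks outright. C2-C9 goes from a triple bond to a double bond, and the ylide's triple bond also ends up double, now inside the ring. The one change sits on C1: the hydrogen member has a hydrogen there, the methyl member a methyl group. The varied group therefore stands directly on a reacting atom, one that takes on a new bond. Each product is a five-membered ring running C1, C2, C9, C4, N6, with C4 as its methylene carbon and every substituent still on its original atom.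

All barriers here are electronic energies in the gas phase; two barriers that lie 1.0 kcal/mol or less apart count as too close to call; both levels use one set of geometries, optimised at B3LYP-D3(BJ)/def2-SVP; either member's barrier starts from the separated molecules. At B3LYP-D3(BJ)/def2-SVP the calculation gives 5.5 kcal/mol for the hydrogen member and 4.3 kcal/mol for the methyl member; the methyl member's is the lower by 1.2 kcal/mol. The barriers at ωB97M-V/def2-TZVP are 8.2 kcal/mol for the hydrogen member and 7.6 kcal/mol for the methyl member: the two lie 0.6 kcal/mol apart, too close to call. Set against B3LYP-D3(BJ)/def2-SVP, ωB97M-V/def2-TZVP moves the hydrogen member's barrier by +2.7 kcal/mol and the methyl member's by +3.3 kcal/mol; the methyl member's barrier less the hydrogen member's makes a gap of -1.2 kcal/mol before the change and of -0.6 kcal/mol after, a move of 0.6 kcal/mol. Across 136 counted pairs of 153 reactions in this class, the same change of level moves a barrier by 2.8 kcal/mol in the median and a pair's gap by 0.5 kcal/mol, sizes without sign; eight of ten gaps move by 0.7 kcal/mol or less; 99 of the pairs have a gap that is called at B3LYP-D3(BJ)/def2-SVP: at ωB97M-V/def2-TZVP the order is kept in 71 of these, turned round in none and too close to call in 28; this pair is one of those counted. Turning to a further pair of the class, the gap at B3LYP-D3(BJ)/def2-SVP stands for the gap at ωB97M-V/def2-TZVP, give or take 0.7 kcal/mol in eight cases of ten; the barriers themselves move at least twice as far: 2.8 kcal/mol in the median against 0.5 kcal/mol; these numbers leave aside how near either level comes to the truth. The gap of this pair moves by 0.6 kcal/mol, which lies within the 0.7 kcal/mol that covers eight cases of ten; the methyl member has the lower barrier at B3LYP-D3(BJ)/def2-SVP; at ωB97M-V/def2-TZVP the two are too close to call.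

How often such an estimate holds was counted on some computed cases of the class; for further cases it may hold less often.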